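On the left of `C[CH:4]=[N+:3]=[N-:9].CCO[CH:7]=[C:6](C)C>>CCO[C@@H:7]1[C@@H:4](C)[N:3]=[N:9][C:6]1(C)C`, C4 of the diazo unit carries a methyl group and is bonded to N3, the middle atom of a chain that ends in N9. On the alkene, C7 bears the ethoxy group and C6 bears two methyl groups.

As drawn, from left to right, this step is a 1,3-dipolar cycloaddition of a diazo compound to an alkene.

The new bonds are C4-C7 and N9-C6, and they close a ring of five atoms. In the drawn product, C4-N3 drops to a single bond, and C7-C6 drops to a single bond.

The forecaster judged the electronic match between the two partners to be weak. It reasoned that the dipole and the alkene were both electron-rich and that this should raise the barrier. The substituents on C4, C6 and C7 were expected to add a further cost to the approach. For the energy of the whole step, the forecaster reasoned that trading two pi bonds for two sigma bonds should make the step strongly favourable. It expected the quaternary carbon of the product and the lost conjugation of the oxygen with the alkene to trim that gain.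

From here on, unless the sentence names something else, read every energy as electronic energy at ωB97M-V/def2-TZVP on geometries from B3LYP-D3(BJ)/def2-SVP in the gas phase and every barrier as measured from the separated molecules. The calculation arrives at an 18.6 kcal/mol barrier at ωB97M-V/def2-TZVP//B3LYP-D3(BJ)/def2-SVP in the gas phase, in electronic energy, above the separated molecules. As to this first value, the blind forecast of 22.0 kcal/mol for the barrier in electronic energy above the separated molecules at ωB97M-V/def2-TZVP//B3LYP-D3(BJ)/def2-SVP in the gas phase proved 3.4 kcal/mol too high.

Electronic energy is only the starting kind. Zero-point energy is the vibrational energy that a molecule keeps even in its lowest vibrational state. With that term included, the step has a 19.8 kcal/mol barrier at ωB97M-V/def2-TZVP//B3LYP-D3(BJ)/def2-SVP in the gas phase, in electronic energy with zero-point energy, above the separated molecules. Enthalpy gives a 19.0 kcal/mol barrier at ωB97M-V/def2-TZVP//B3LYP-D3(BJ)/def2-SVP in the gas phase, in enthalpy, above the separated molecules. Free energy is the next kind, and the harmonic treatment gives a 33.1 kcal/mol barrier at ωB97M-V/def2-TZVP//B3LYP-D3(BJ)/def2-SVP in the gas phase, in free energy (harmonic, 1 atm), above the separated molecules. Next in line is the treatment of low modes, which gives a 33.2 kcal/mol barrier at ωB97M-V/def2-TZVP//B3LYP-D3(BJ)/def2-SVP in the gas phase, in free energy (low modes after Grimme, 1 atm), above the separated molecules. The standard state comes last, and the harmonic case now stands at a 31.2 kcal/mol barrier at ωB97M-V/def2-TZVP//B3LYP-D3(BJ)/def2-SVP in the gas phase, in free energy (harmonic, 1 M), above the separated molecules. The low-mode treatment in that standard state gives a 31.3 kcal/mol barrier at ωB97M-V/def2-TZVP//B3LYP-D3(BJ)/def2-SVP in the gas phase, in free energy (low modes after Grimme, 1 M), above the separated molecules.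

What remains is where the step leads. The path has a reaction energy of -33.8 kcal/mol at ωB97M-V/def2-TZVP//B3LYP-D3(BJ)/def2-SVP in the gas phase, in electronic energy, between the minima at the two ends of the path. The level used for the geometries gives a reaction energy of -24.3 kcal/mol at B3LYP-D3(BJ)/def2-SVP in the gas phase, in electronic energy, between the minima at the two ends of the path. The separate molecules show a reaction energy of -40.6 kcal/mol at ωB97M-V/def2-TZVP//B3LYP-D3(BJ)/def2-SVP in the gas phase, in electronic energy, between the separate, relaxed molecules of the two sides. On this last quantity, the blind forecast of -33.0 kcal/mol for the reaction energy in electronic energy between the separate, relaxed molecules of the two sides at ωB97M-V/def2-TZVP//B3LYP-D3(BJ)/def2-SVP in the gas phase proved 7.6 kcal/mol too high.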